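`C=C[C:6]#[N+:8][O-:2].CC(C)/[CH:1]=[CH:7]/[N+](=O)[O-]>>C=C[C:6]1=[N:8][O:2][C@H:1](C(C)C)[C@H:7]1[N+](=O)[O-]`

`C=C[C:6]#[N+:8][O-:2].CO/[CH:1]=[CH:7]/[N+](=O)[O-]>>C=C[C:6]1=[N:8][O:2][C@@H:1](OC)[C@@H:7]1[N+](=O)[O-]`

One class holds both reactions shown: taken from left to right as drawn, either one is a 1,3-dipolar cycloaddition of a nitrile oxide to an alkene.

Same in the isopropyl member and the methoxy member: the nitrile oxide on the left-hand side, with a vinyl group on C6, a triple bond between C6 and N8, and O2 on N8. N8 carries a formal plus charge, O2 a formal minus charge. Its partner in each reaction is an alkene with a double bond between C7 and C1 and a nitro group on C7. The right-hand side of each reaction is one molecule, built around a five-membered ring that runs C6, N8, O2, C1, C7. Two bonds are new there: C6-C7 and O2-C1. C6-N8 drops to a double bond, and C7-C1 drops to a single bond. As drawn, no bond breaks outright, and the formal charges on N8 and O2 are gone. The one changed group stands on C1: an isopropyl group, attached through its central carbon, in the isopropyl member; a methoxy group, attached through its oxygen, in the methoxy member. On both sides it sits directly on an atom whose bonds change: on the left at the alkene carbon C1, on the right at the ring carbon C1, which holds the new bond to O2 and is next to C7.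

At neither level is a structure relaxed again: reactants and products stand as optimised at B3LYP-D3(BJ)/def2-SVP; for both members the reaction energy is taken between the separate, relaxed molecules of the two sides, right-hand side less left-hand side; a difference of 1.0 kcal/mol or less is too close to call; above that, the lower reaction energy is the more negative or less positive one; the four reaction energies are electronic energies, computed for the gas phase.

For the reaction energy at M06-2X/def2-TZVP the calculation returns -45.9 kcal/mol for the isopropyl member and -44.6 kcal/mol for the methoxy member; the two differ by 1.3 kcal/mol, with the isopropyl member the lower.

At ωB97M-V/def2-TZVP, -50.3 kcal/mol is computed as the reaction energy of the isopropyl member, -49.2 kcal/mol as that of the methoxy member, so that the isopropyl member lies 1.1 kcal/mol lower.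

Run the methoxy member's reaction forwards and the isopropyl member's backwards, on paper: the energy of that exchange is the methoxy member's reaction energy less the isopropyl member's.

The isopropyl member's reaction energy shifts by -4.4 kcal/mol between M06-2X/def2-TZVP and ωB97M-V/def2-TZVP; the methoxy member's shifts by -4.6 kcal/mol; with its sign, the difference is +1.3 kcal/mol before and +1.1 kcal/mol after the change, 0.2 kcal/mol apart.

The count for this class covers 865 pairs built from 961 reactions: a pair's difference changes by a median of 0.3 kcal/mol, against 4.3 kcal/mol for a reaction energy alone, both as sizes; in eight pairs out of ten the change is 0.7 kcal/mol or less; ranking is possible at M06-2X/def2-TZVP for 595 pairs: at ωB97M-V/def2-TZVP the ranking comes out the same in 561, opposite in none, too close to call in 34; this pair was itself counted.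

For a pair of the class that was not counted, take the difference as it stands at M06-2X/def2-TZVP and use that value at ωB97M-V/def2-TZVP: eight pairs out of ten stay within 0.7 kcal/mol; the lower member stays the lower in 561 of 595 pairs that can be ranked; one reaction energy alone shifts by 4.3 kcal/mol in the median, at least double the 0.3 kcal/mol of a difference; whether either level is right in itself, these counts do not say.

This pair: a change of 0.2 kcal/mol in the difference, within the 0.7 kcal/mol that covers eight pairs in ten; the isopropyl member stays the lower member, at M06-2X/def2-TZVP and at ωB97M-V/def2-TZVP.

How often such an estimate holds was counted on some computed cases of the class; for further cases it may hold less often.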